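The groups on the reacting atoms can be read from the drawing of `CC(=O)/[CH:1]=[N+:8](/C)[O-:6].CN(C)[C:5]#[C:2]C>>CC(=O)[C@H:1]1[N:8](C)[O:6][C:5](N(C)C)=[C:2]1C`. On the left, C1 carries an acetyl group and a hydrogen and is double-bonded to N8. N8 bears a methyl group and O6, with a formal positive charge on N8 and a formal negative charge on O6. In the partner, C5 carries a dimethylamino group, C2 carries a methyl group, and the two are joined by a triple bond.

Which bonds must change? Two bonds form, C1-C2 and O6-C5, and C1-N8 drops to a single bond. C2-C5 is a double bond in the product, which holds a five-membered ring. The step drawn here, read from left to right, is a 1,3-dipolar cycloaddition of a nitrone to an alkyne.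

What would one forecast from these structures alone? The forecaster reasoned that the dimethylamino group on C5 would push electron density onto C2. The forecaster expected the acetyl group to make C1 the electrophilic end of the dipole. The forecaster argued that such a matched pairing would bring the barrier down.

The forecaster reasoned that the alkyne pi bond consumed would be weak beside the sigma bonds gained. It expected the ring double bond to gain some stabilization from the ring oxygen and the dimethylamino nitrogen, but mistook this for a push-pull effect: both are pi donors, and no acceptor is conjugated with that bond. The forecaster concluded that the step would run downhill.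

How high is the climb? Unless the sentence names something else, read every energy as electronic energy at ωB97M-V/def2-TZVP on geometries from B3LYP-D3(BJ)/def2-SVP in the gas phase and every barrier as measured from the complex of the two partners. For this saddle point the calculation finds a barrier that comes to 17.2 kcal/mol above the complex of the two partners, in electronic energy at ωB97M-V/def2-TZVP//B3LYP-D3(BJ)/def2-SVP in the gas phase. The blind forecast of 9.0 kcal/mol for the barrier in electronic energy above the complex of the two partners at ωB97M-V/def2-TZVP//B3LYP-D3(BJ)/def2-SVP in the gas phase proved 8.2 kcal/mol too low.

What does the kind of energy do to that figure? With zero-point energy counted, the step has a barrier that comes to 17.1 kcal/mol above the complex of the two partners, in electronic energy with zero-point energy at ωB97M-V/def2-TZVP//B3LYP-D3(BJ)/def2-SVP in the gas phase. Going from electronic energy to electronic energy with zero-point energy at B3LYP-D3(BJ)/def2-SVP in the gas phase moves the barrier, counted from the complex of the two partners, by 0.1 kcal/mol: the two values count as about the same.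

The enthalpy of activation is the enthalpy of the saddle point minus that of the starting structure, with zero-point and thermal vibrational energy included. Here the step shows a barrier that comes to 16.1 kcal/mol above the complex of the two partners, in enthalpy at ωB97M-V/def2-TZVP//B3LYP-D3(BJ)/def2-SVP in the gas phase. Going from electronic energy to enthalpy at B3LYP-D3(BJ)/def2-SVP in the gas phase lowers the barrier, counted from the complex of the two partners, by 1.1 kcal/mol.

Free energy comes next, with a barrier that comes to 19.4 kcal/mol above the complex of the two partners, in free energy (harmonic, 1 atm) at ωB97M-V/def2-TZVP//B3LYP-D3(BJ)/def2-SVP in the gas phase. Going from electronic energy to free energy (harmonic, 1 atm) at B3LYP-D3(BJ)/def2-SVP in the gas phase raises the barrier, counted from the complex of the two partners, by 2.2 kcal/mol. Treating the low modes after Grimme gives a barrier that comes to 18.4 kcal/mol above the complex of the two partners, in free energy (low modes after Grimme, 1 atm) at ωB97M-V/def2-TZVP//B3LYP-D3(BJ)/def2-SVP in the gas phase. Going from electronic energy to free energy (low modes after Grimme, 1 atm) at B3LYP-D3(BJ)/def2-SVP in the gas phase raises the barrier, counted from the complex of the two partners, by 1.2 kcal/mol. For the other standard state, the harmonic treatment gives a barrier that comes to 19.4 kcal/mol above the complex of the two partners, in free energy (harmonic, 1 M) at ωB97M-V/def2-TZVP//B3LYP-D3(BJ)/def2-SVP in the gas phase, and the Grimme treatment gives a barrier that comes to 18.4 kcal/mol above the complex of the two partners, in free energy (low modes after Grimme, 1 M) at ωB97M-V/def2-TZVP//B3LYP-D3(BJ)/def2-SVP in the gas phase.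

What do other levels make of the same geometries? One set of structures, the saddle point and the minima on both sides as optimised at B3LYP-D3(BJ)/def2-SVP, gives a barrier in electronic energy above the complex of the two partners in the gas phase of 15.7 kcal/mol at B3LYP-D3(BJ)/def2-SVP, 17.4 kcal/mol at M06-2X/6-311+G(d,p), 18.9 kcal/mol at M06-2X/def2-TZVP, 18.1 kcal/mol at ωB97X-D/6-311+G(d,p) and 17.2 kcal/mol at ωB97M-V/def2-TZVP. Set against the geometry's own level, the three remaining functionals and basis sets each show a shift. First, from B3LYP-D3(BJ)/def2-SVP to M06-2X/6-311+G(d,p)//B3LYP-D3(BJ)/def2-SVP the barrier, counted from the complex of the two partners, rises by 1.7 kcal/mol; both barriers are in electronic energy in the gas phase. Then, from B3LYP-D3(BJ)/def2-SVP to M06-2X/def2-TZVP//B3LYP-D3(BJ)/def2-SVP the barrier, counted from the complex of the two partners, rises by 3.2 kcal/mol; both barriers are in electronic energy in the gas phase. Finally, from B3LYP-D3(BJ)/def2-SVP to ωB97X-D/6-311+G(d,p)//B3LYP-D3(BJ)/def2-SVP the barrier, counted from the complex of the two partners, rises by 2.4 kcal/mol; both barriers are in electronic energy in the gas phase.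

Where does the step lead? The path ends with a reaction energy of -46.5 kcal/mol between the minima at the two ends of the path, in electronic energy at ωB97M-V/def2-TZVP//B3LYP-D3(BJ)/def2-SVP in the gas phase. The same two minima have a reaction energy of -39.6 kcal/mol between the minima at the two ends of the path, in electronic energy at B3LYP-D3(BJ)/def2-SVP in the gas phase. The blind forecast of -42.0 kcal/mol for the reaction energy in electronic energy between the minima at the two ends of the path at ωB97M-V/def2-TZVP//B3LYP-D3(BJ)/def2-SVP in the gas phase proved 4.5 kcal/mol too high.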